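`COC(=O)[C:2]1=[C:1](c2cccc([N+](=O)[O-])c2)[O:6][C:4](=[O:3])[C:7]1=[O:9]`

A methyl ester group on C2 and a meta-nitrophenyl ring on C1 stand at the two ends of the carbon-carbon double bond of the reactant in `COC(=O)[C:2]1=[C:1](c2cccc([N+](=O)[O-])c2)[O:6][C:4](=[O:3])[C:7]1=[O:9]>>COC(=O)[C:2]([C:1](c1cccc([N+](=O)[O-])c1)=[O:6])=[C:7]=[O:9].[C-:4]#[O+:3]`. As drawn, from left to right, this step is a loss of carbon monoxide from a furan-2,3-dione to an alpha-oxoketene. The reactant holds a five-membered ring of C1, C2, C7, C4 and O6, and none of these ring atoms bears a hydrogen. C7 is a ketone carbon: it carries O9 as a double-bonded oxygen and is bonded to C2 on one side and to C4 on the other. C4 is the carbonyl carbon of a cyclic ester: it carries O3 as a double-bonded oxygen and is singly bonded to C7 and to O6, and O6 links it to C1. Two bonds break, O6-C4 and C4-C7, and no bond forms. Both of them belong to C4, which leaves the ring with O3 attached and ends as carbon monoxide. C4-O3 rises to a triple bond. O6-C1 rises to a double bond, and C1 is then a ketone carbon that bears the nitrophenyl ring. C2-C1 drops to a single bond, and C7-C2 rises to a double bond. In the open-chain product, C2 is bonded to the ester carbon, to C1 and to C7. C7 has only two bonded neighbours, C2 and O9, and is the central carbon of the ketene unit.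

Nothing was optimised in a solvent model: the gas-phase geometries are kept, and the energy in such a model is computed on them as they are; the level is B3LYP-D3(BJ)/def2-SVP throughout, and the kind of energy is electronic; the zero of every barrier is the reactant at its lowest located minimum. This step's barrier is 31.1 kcal/mol in a conductor-like polarizable continuum model of acetonitrile and 32.0 kcal/mol in the SMD (solvation model based on density) continuum model of acetonitrile: the change of model shifts the barrier by +0.9 kcal/mol. Among the steps counted for the class, 368 in all, this change of model moves the barrier by +1.2 kcal/mol in the median; +0.9 kcal/mol to +1.5 kcal/mol covers eight of ten steps; this step belongs to those counted and lies at the lower edge of that span. With a further step of the class in view, to get the barrier in the SMD model of acetonitrile, add 1.2 kcal/mol to the one in the conductor-like model of acetonitrile, plus or minus 0.3 kcal/mol, the span's greatest distance from the median; the margin tells how well the one model's barrier can stand in for the other's, nothing on either model's accuracy. For the step at hand, 31.1 kcal/mol plus 1.2 kcal/mol gives 32.3 kcal/mol; the barrier computed in the SMD model of acetonitrile is 32.0 kcal/mol, so that 0.3 kcal/mol lies between the two, inside the margin; without the 1.2 kcal/mol of the rule the gap is 0.9 kcal/mol.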